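Notes to self on this pair. Start from the drawing: `Cl[C:5]1=[CH:3]C[CH:9]=[CH:2]1.FC(F)[CH:4]=[O:6]>>FC(F)[C@H:4]1[C@H:3]2C[C@H:9]([CH:2]=[C:5]2Cl)[O:6]1`. In the diene `Cl[C:5]1=[CH:3]C[CH:9]=[CH:2]1` the chlorine sits on C5, an inner carbon bonded to C3, and one methylene carbon links C3 to C9. The dienophile is an aldehyde, with its carbonyl C4-O6 and one group on C4. That group is the one change: difluoromethyl in `[O:6]=[CH:4]C(F)F`, cyclobutyl in `[O:6]=[CH:4]C1CCC1`. Two bonds form, C3-C4 and C9-O6. C3-C5 drops to a single bond, C2-C9 drops to a single bond, C4-O6 drops to a single bond, and C5-C2 rises to a double bond. The varied group stands directly on C4, an atom that gains a bond in this step. Both members run on the exo path.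

From the structures one would expect a carbonyl group to be a reluctant dienophile toward an ordinary diene. The forecaster reasoned that anything making C4 more electrophilic should ease the addition. The forecaster expected the two fluorines of the difluoromethyl group to pull density from C4 and to lower the empty carbonyl orbital. It reasoned that the cyclobutyl group would donate weakly into the carbonyl and leave C4 a poorer acceptor toward C3. The forecaster concluded that the difluoromethyl member should have the lower barrier, and that the electronic effect should carry a gap between the two.

The level is ωB97M-V/def2-TZVP//B3LYP-D3(BJ)/def2-SVP in the gas phase, the energies are given in electronic energy and a barrier is counted from the separated molecules, unless something else is named. On the ordering of the pair, the blind forecast that the difluoromethyl member would have the lower barrier holds: the barrier in electronic energy above the separated molecules at ωB97M-V/def2-TZVP//B3LYP-D3(BJ)/def2-SVP in the gas phase for the difluoromethyl member, 13.4 kcal/mol, is lower than that for the cyclobutyl member, 19.5 kcal/mol. The blind forecast of 4.0 kcal/mol for the gap by which the difluoromethyl member would lie below the other, both barriers taken in electronic energy above the separated molecules at ωB97M-V/def2-TZVP//B3LYP-D3(BJ)/def2-SVP in the gas phase, came out 2.1 kcal/mol too small. From one member to the other, the barrier in electronic energy above the separated molecules at ωB97M-V/def2-TZVP//B3LYP-D3(BJ)/def2-SVP in the gas phase of the cyclobutyl member lies 6.1 kcal/mol above that of the difluoromethyl member. Beside this stands a second pair of barriers: the barrier in electronic energy above the separated molecules at B3LYP-D3(BJ)/def2-SVP in the gas phase for the difluoromethyl member, 7.7 kcal/mol, is lower than that for the cyclobutyl member, 16.0 kcal/mol.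

Next come the two saddle points, taken bond by bond. The charges are IAO charges and the bond orders are of Wiberg's kind, in the IAO basis, at B3LYP-D3(BJ)/def2-SVP. The varied group stands on C4. The bond to ask about next is C3-C4, the one that ends on that carbon. The difluoromethyl member shows 1.91 Å for C3-C4 and 2.23 Å for C9-O6 at the transition state of the difluoromethyl member. The cyclobutyl member shows 1.94 Å for C3-C4 and 2.11 Å for C9-O6 at the transition state of the cyclobutyl member. The two members are about the same in the C3-C4 distance, the charge on C3, the charge on C9 and the charge on O6, all at the transition state.

Oxygen is the other end of the carbonyl, and C9-O6 is the bond that closes there. C9-O6 at the transition state of the cyclobutyl member, 2.11 Å, is shorter than that bond at the transition state of the difluoromethyl member, 2.23 Å. Each member has its own balance of the two new bonds: at the transition state of the difluoromethyl member, C9-O6 is less advanced than C3-C4, and at the transition state of the cyclobutyl member, C3-C4 is further along than C9-O6. Along the path as a whole, the transition state is central in both members. Back on the carbon that carries the group, the charge on C4 at the transition state of the difluoromethyl member, 0.12 e, is more negative than that at the transition state of the cyclobutyl member, 0.16 e.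

At the product end of the step, the reaction energy in electronic energy between the separate, relaxed molecules of the two sides at ωB97M-V/def2-TZVP//B3LYP-D3(BJ)/def2-SVP in the gas phase for the cyclobutyl member, -12.6 kcal/mol, is higher than that for the difluoromethyl member, -18.7 kcal/mol.

Does the C9-O6 distance at the transition state go along with the barrier here?

In this pair the lower barrier in electronic energy above the separated molecules at ωB97M-V/def2-TZVP//B3LYP-D3(BJ)/def2-SVP in the gas phase goes with the longer C9-O6 distance at the transition state.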